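`C[N:5]1[CH2:8][CH:3]=[C:4](C(=O)C(F)(F)F)[CH2:10]1`

The reacting carbons C8 and C10 both stand next to the ring nitrogen N5, which carries a methyl group; C10 is also bonded to C4, which carries a trifluoroacetyl group, a carbonyl carbon joined to a trifluoromethyl group, while C8 is also bonded to C3, which carries one hydrogen. The step as drawn is `C[N:5]1[CH2:8][CH:3]=[C:4](C(=O)C(F)(F)F)[CH2:10]1>>C[n:5]1[cH:8][cH:3][c:4](C(=O)C(F)(F)F)[cH:10]1.[H][H]`. The step drawn here, read from left to right, is a loss of dihydrogen from a five-membered ring (a 1,4-elimination across the ring). The reactant `C[N:5]1[CH2:8][CH:3]=[C:4](C(=O)C(F)(F)F)[CH2:10]1` is a five-membered ring of N5, C8, C3, C4 and C10 with one carbon-carbon double bond, between C3 and C4, and C8 and C10 are its two methylene carbons. The product side holds two molecules: `C[n:5]1[cH:8][cH:3][c:4](C(=O)C(F)(F)F)[cH:10]1`, a pyrrole with the trifluoroacetyl group on C4, and dihydrogen, `[H][H]`. The new bond is H8-H10, which joins one hydrogen from C8 to one from C10. H8-C8 and C10-H10 are lost, and C8 and C10 each keep one hydrogen. In a drawing of the pyrrole with localised double bonds, C8-C3 rises to a double bond, C4-C10 rises to a double bond, and C3-C4 drops to a single bond. Electronic energies in the gas phase are used throughout; reaction energies are differences between the separate, relaxed molecules of the two sides; one set of geometries, optimised at B3LYP-D3(BJ)/def2-SVP, serves both levels. From B3LYP/def2-SVP to B3LYP-D3(BJ)/def2-SVP this step's reaction energy goes from -1.3 kcal/mol to 0.5 kcal/mol: the reaction energy shifts by +1.8 kcal/mol; the two levels give the reaction energy opposite signs. Over 210 counted steps of this class, shifts run from +1.4 kcal/mol to +2.1 kcal/mol in eight cases of ten, with a median of +1.7 kcal/mol; this step, one of those counted, lies inside that span. With a further step of this class in hand, add 1.7 kcal/mol to its reaction energy at B3LYP/def2-SVP to estimate the one at B3LYP-D3(BJ)/def2-SVP; 0.4 kcal/mol is the margin (how far that span reaches from its median); such a margin covers the move from one level to the other and says nothing of the error left at the second. For this step the rule yields -1.3 kcal/mol plus 1.7 kcal/mol, that is 0.4 kcal/mol, where B3LYP-D3(BJ)/def2-SVP gives 0.5 kcal/mol, 0.1 kcal/mol away, inside the margin.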